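The question is which bonds change in `COC(=O)[N-:2][N+:7](C)=[CH2:5].C1CC1[CH:3]=[CH2:8]>>COC(=O)[N:2]1[N:7](C)[CH2:5][C@@H:3](C2CC2)[CH2:8]1`, how high the barrier is, and what the transition state looks like.

A forecaster working blind could see the two structures, the bonds that change, the level and the medium, and could see no number of the calculation. As drawn, from left to right, this step is a 1,3-dipolar cycloaddition of an azomethine imine to an alkene. Partner A is `[CH2:5]=[N+:7](C)[N-:2]C(=O)OC`, which bears N2, C5 and N7, and partner B is `[CH2:8]=[CH:3]C1CC1`, which bears C3 and C8. In partner A, N2 carries the ester group and the formal negative charge. N7 stands between N2 and C5, carries a methyl group and the formal positive charge, and is double-bonded to the methylene carbon C5. In partner B, C3 carries the cyclopropyl group and is double-bonded to the methylene carbon C8. Two bonds form, C5-C3 and N2-C8. C5-N7 drops to a single bond, and C3-C8 drops to a single bond. The product has a five-membered ring with two neighbouring nitrogen atoms. The methyl group, the ester group and the cyclopropyl group all remain on that ring.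

From these structures the forecaster reasoned that the ester group would stabilise the dipole and lower its frontier orbitals. That should make the reaction not very fast. The cost of bringing two molecules together should add to the free-energy barrier. The forecaster judged the height of the barrier from these two points. The forecaster assumed that N2 was the nucleophilic end of the dipole and C5 the electrophilic end. It pictured N2 attacking the exposed end of the alkene. It reasoned that the bond at this softer nitrogen should run further ahead, which would make N2-C8 the shorter forming bond. C5-C3 was thought to trail at the carbon that bears the cyclopropyl group. That bond should stay the longer of the two. Both distances should lie between product lengths and van der Waals contact, so the forecaster concluded that the transition state would be central.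

The first question is the energy of the step. Here the level is ωB97M-V/def2-TZVP//B3LYP-D3(BJ)/def2-SVP in the gas phase, energies are told in free energy (low modes after Grimme, 1 M) and a barrier is measured from the separated molecules, save where something else is named. The whole step carries a -30.4 kcal/mol reaction energy at ωB97M-V/def2-TZVP//B3LYP-D3(BJ)/def2-SVP in the gas phase, in free energy (low modes after Grimme, 1 M), between the separate, relaxed molecules of the two sides. Going from the gas phase to a conductor-like polarizable continuum model of toluene at B3LYP-D3(BJ)/def2-SVP, in electronic energy, raises the barrier, counted from the separated molecules, by 1.3 kcal/mol. For the climb itself, level after level on the same structures (the saddle point and the minima on both sides, from B3LYP-D3(BJ)/def2-SVP), the barrier in free energy (low modes after Grimme, 1 M) above the separated molecules in the gas phase reads 18.8 kcal/mol at B3LYP-D3(BJ)/def2-SVP, 23.1 kcal/mol at B3LYP-D3(BJ)/def2-TZVP, 20.2 kcal/mol at M06-2X/6-31G(d), 24.7 kcal/mol at ωB97X-D/def2-TZVP and 23.2 kcal/mol at ωB97M-V/def2-TZVP. The blind forecast of 24.5 kcal/mol for the barrier in free energy (low modes after Grimme, 1 M) above the separated molecules at ωB97M-V/def2-TZVP//B3LYP-D3(BJ)/def2-SVP in the gas phase lies 1.3 kcal/mol over the calculated value and counts as a hit.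

The second question is the geometry at the top of the barrier. The path has a single stage. The saddle point has the exo shape and a single imaginary frequency of 383i cm-1. Of the stretching of the two forming bonds in the imaginary mode, C5-C3 makes up 62%.

The two forming bonds come next, one at a time. On the product side stands C5-C3 measuring 1.54 Å at the product end of the path. Against that, the optimised structure has C5-C3 measuring 2.18 Å at the transition state. The forecast of 2.38 Å for C5-C3 is 0.20 Å longer than the calculated value. The new bond to nitrogen has N2-C8 measuring 1.47 Å at the product end of the path. At the saddle point the calculation has N2-C8 measuring 2.28 Å at the transition state. On the nitrogen side, the forecast of 2.12 Å for N2-C8 is 0.16 Å shorter than the calculated value.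

The last question is how far the bonds have come. Bond orders are Wiberg bond orders in the IAO basis and charges are IAO charges, at B3LYP-D3(BJ)/def2-SVP. The two bonds drawn double in the reactants show a bond order of 1.36 for C5-N7 at the transition state and a bond order of 1.53 for C3-C8. Across the two partners stand a net charge of -0.01 e on partner A at the transition state and a net charge of 0.01 e on partner B at the transition state. At the nitrogen end the calculation pairs N2 with a charge of -0.39 e at the reactant end of the path with N2 with a charge of -0.32 e at the transition state. At the carbon that bears the cyclopropyl group it pairs C3 with a charge of -0.12 e at the reactant end of the path with C3 with a charge of -0.16 e at the transition state. The bond order of C5-C3 at the transition state, 0.39, is larger than that of N2-C8, 0.29. C5-C3 has covered 40% of the way to its product bond order at the transition state, and N2-C8 has covered 30% of the way to its product bond order. The forecast that N2-C8 would run ahead and be the shorter forming bond does not hold. On average the two forming bonds stand at 35% of their change in bond order. For the look of the transition state as a whole, the blind forecast that the transition state would be central does not hold: the transition state is early.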